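On seeing `CC(C)c1ccccc1-[c:1]1[n:3][n:2][n:9](C)[n:8]1>>CC(C)c1ccccc1[C:1]#[N+:8][N-:9]C.[N:3]#[N:2]`, the forecaster thought of a five-membered ring falling apart into dinitrogen and a linear dipole.

The step drawn here, read from left to right, is a loss of dinitrogen from a 2,5-disubstituted tetrazole to a nitrile imine.

What do the structures show? The ring runs from C1 through N3, N2, N9 and N8 and back to C1. C1 carries the aryl group with its ortho isopropyl group, and N9 carries the methyl group. The bonds C1-N3 and N9-N2 break, and N3 and N2 leave as dinitrogen.

How costly should this be? The forecaster reasoned that the stability of the ring would be lost, and that dinitrogen would repay it only in part. The dipole left behind should be rich in energy, so the step should be uphill, with a barrier to match. The forecaster judged that the aryl group on C1 should help through conjugation, but that the ortho isopropyl group would twist the aryl ring and weaken that help. The methyl group on N9 should give only slight help to the terminal nitrogen. Neither group was thought to change the picture much.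

And the transition state? The forecaster reasoned that an uphill step should put it late, since both bonds would have to stretch from ring lengths to full separation. The forecaster expected C1-N3 to be the longer of the two at the saddle, since dipolar character should develop on carbon.

How many stages does the path have? The path runs in one stage.

What happens to C1-N3? The calculation has a C1-N3 distance of 1.37 Å at the reactant end of the path and a C1-N3 distance of 1.83 Å at the transition state. The forecast of 2.12 Å for C1-N3 was 0.29 Å too long.

And N9-N2? The optimised structures show an N9-N2 distance of 1.33 Å at the reactant end of the path and an N9-N2 distance of 2.10 Å at the transition state. The forecast of 2.02 Å for N9-N2 was 0.08 Å too short, which counts as a hit. The guess that C1-N3 would be the longer of the two at the saddle does not hold.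

What do the bonds look like at the saddle point? The bond orders are of Wiberg's kind, in the IAO basis and the charges are IAO charges, at B3LYP-D3(BJ)/def2-SVP. The bond order of C1-N3 at the transition state, 0.51, is larger than that of N9-N2, 0.36. In the drawn products C1 and N8 share a triple bond, as do N3 and N2. The saddle point carries a bond order of 1.85 for C1-N8 at the transition state and a bond order of 2.50 for N2-N3.

What of the charges on the nitrogen atoms that lose a bond? The computed structures set N9 with a charge of 0.15 e at the reactant end of the path beside N9 with a charge of -0.17 e at the transition state. Next to these stand N3 with a charge of -0.22 e at the reactant end of the path and N3 with a charge of -0.08 e at the transition state.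

How far have the breaking bonds come at the saddle point? C1-N3 has made 62% of its change in bond order, and N9-N2 has made 73% of its change in bond order. On average the two breaking bonds stand at 67% of their change in bond order. The blind forecast that the transition state would be late holds: this is a late transition state.

What does the step cost? Energies are given in electronic energy at ωB97M-V/def2-TZVP//B3LYP-D3(BJ)/def2-SVP in the gas phase, unless something else is named, and a barrier is counted from the minimum at the reactant end of the path. Between the two ends of the path the calculation finds a reaction energy of 23.3 kcal/mol in electronic energy between the minima at the two ends of the path at ωB97M-V/def2-TZVP//B3LYP-D3(BJ)/def2-SVP in the gas phase.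

Now the climb to the saddle point. The barrier in electronic energy above the minimum at the reactant end of the path in the gas phase, always with the saddle point and the minima on both sides as optimised at B3LYP-D3(BJ)/def2-SVP, comes to 42.1 kcal/mol at B3LYP-D3(BJ)/def2-SVP, 47.8 kcal/mol at M06-2X/6-311+G(d,p), 48.2 kcal/mol at M06-2X/def2-TZVP, 53.4 kcal/mol at ωB97X-D/def2-SVP and 49.3 kcal/mol at ωB97M-V/def2-TZVP. The blind forecast of 41.0 kcal/mol for the barrier in electronic energy above the minimum at the reactant end of the path at ωB97M-V/def2-TZVP//B3LYP-D3(BJ)/def2-SVP in the gas phase was 8.3 kcal/mol too low.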